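Faced with the step `C[N:9]([N:8]=O)[CH:5](C)[CH2:4]C>>C/[N:9]=[CH:5]\C.C[CH2:4][N:8]=O`, the forecaster pictured one motion that would take the molecule apart. As drawn, N9 carries a methyl group, the nitroso nitrogen N8 and the saturated carbon C5. C5 in turn bears a methyl group and an ethyl group, whose methylene carbon is C4. In the products C4 is bonded to N8 in a nitroso compound, while C5 and N9 belong to an imine. C4-N8 forms, C5-C4 breaks, N9-N8 breaks and C5-N9 rises to a double bond. The reacting atoms C4, C5, N9 and N8 form a ring of four atoms at the transition state.

The forecaster reasoned that a four-centre shift of this kind would be electronically disfavoured and would need a poorly overlapping arrangement. The forecaster argued that N9-N8 should resist stretching because the amine lone pair delocalises into the nitroso group. The forecaster judged C5-C4 to be an ordinary unactivated single bond with no assistance at C4. The forecaster thought a primary alkyl carbon a poor migrator. The growing double bond between C5 and N9, helped by the methyl groups on both atoms, would offer the main compensation. The forecaster concluded that the barrier should lie above that of a typical pericyclic reaction, in the range of thermal cleavage of carbon-carbon bonds in plain chains. For the saddle point the forecaster expected a long C4-N8 contact because a carbon attacking a nitroso nitrogen in a four-centre geometry should approach late. N9-N8 should be stretched beyond its resting length to a similar distance. The forecaster concluded that the transition state should lie centrally along the path, with all three bonds in mid-change.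

From here on, energies are given in electronic energy at ωB97M-V/def2-TZVP//B3LYP-D3(BJ)/def2-SVP in the gas phase, unless something else is named, and a barrier is counted from the minimum at the reactant end of the path. In the calculation, the barrier in electronic energy above the minimum at the reactant end of the path in the gas phase, always with the saddle point and the minima on both sides as optimised at B3LYP-D3(BJ)/def2-SVP, comes to 86.3 kcal/mol at B3LYP-D3(BJ)/def2-SVP, 91.5 kcal/mol at M06-2X/def2-TZVP and 91.6 kcal/mol at ωB97M-V/def2-TZVP. The blind forecast of 58.0 kcal/mol for the barrier in electronic energy above the minimum at the reactant end of the path at ωB97M-V/def2-TZVP//B3LYP-D3(BJ)/def2-SVP in the gas phase was 33.6 kcal/mol too low. The step as a whole has a reaction energy in electronic energy between the minima at the two ends of the path at ωB97M-V/def2-TZVP//B3LYP-D3(BJ)/def2-SVP in the gas phase that comes to 26.0 kcal/mol.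

The geometry comes next. The optimised structures give the nitrogen-nitrogen bond as N9-N8 at 1.33 Å at the reactant end of the path and N9-N8 at 1.91 Å at the transition state. The forecast of 1.95 Å for N9-N8 was 0.04 Å too long, which counts as a hit. The new carbon-nitrogen bond appears as C4-N8 at 1.48 Å at the product end of the path and C4-N8 at 2.16 Å at the transition state. The forecast of 2.05 Å for C4-N8 was 0.11 Å too short, which counts as a hit. The carbon-carbon bond that breaks has C5-C4 at 1.53 Å at the reactant end of the path and C5-C4 at 2.26 Å at the transition state.

How far has each bond come at the saddle point? Here by bond order is meant the Wiberg bond order in the IAO basis, by charge the IAO charge, at B3LYP-D3(BJ)/def2-SVP. The computed structure has a bond order of 0.38 for C4-N8 at the transition state, a bond order of 0.39 for C5-C4 and a bond order of 0.47 for N9-N8. The bond between C5 and N9 stands at a bond order of 1.28 for C5-N9. The bond order of C5-C4 at the transition state, 0.39, is smaller than that of N9-N8, 0.47. The nitrogen that stays in the imine appears as N9 with a charge of -0.04 e at the reactant end of the path and N9 with a charge of -0.28 e at the transition state. For the nitroso nitrogen the same two points give N8 with a charge of 0.10 e at the reactant end of the path and N8 with a charge of 0.16 e at the transition state. In terms of progress, C4-N8 has covered 37% of the way to its product bond order, C5-C4 has covered 61% of the way to its product bond order and N9-N8 has covered 65% of the way to its product bond order. The path runs in one stage. The three forming and breaking bonds have made 54% of their change in bond order on average at the transition state. The blind forecast that the transition state would be central holds: this is a central transition state.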